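`CC(=O)OC[C@:8]1([F:5])[N:9]=[N:6]1`

Start with what is drawn. C8 carries the fluorine F5, a methylene that leads on to the ester group, and the two nitrogens N9 and N6, which are joined by a double bond and close a three-membered ring with C8. The step reads `CC(=O)OC[C@:8]1([F:5])[N:9]=[N:6]1>>CC(=O)OC[C:8][F:5].[N:9]#[N:6]`. The step drawn here, read from left to right, is a loss of dinitrogen from a diazirine to a carbene. Two bonds break, C8-N9 and C8-N6, and N9-N6 rises to a triple bond in the departing dinitrogen.

That much the drawing settles. How high is the saddle point between these ends, and what does any one height mean? Which energy is being quoted, and how far does the answer depend on that choice and on the method?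

A barrier needs its terms stated: here the level is ωB97M-V/def2-TZVP//B3LYP-D3(BJ)/def2-SVP in the gas phase, energies are told in electronic energy and a barrier is measured from the reactant at its lowest located minimum, save where something else is named. In those terms, the climb to the saddle point comes out as a 34.4 kcal/mol barrier in electronic energy above the reactant at its lowest located minimum at ωB97M-V/def2-TZVP//B3LYP-D3(BJ)/def2-SVP in the gas phase.

Is that bare electronic figure enough? Zero-point energy is the vibrational energy that a molecule retains even in its lowest state. With it included, the calculation arrives at a 32.1 kcal/mol barrier in electronic energy with zero-point energy above the reactant at its lowest located minimum at ωB97M-V/def2-TZVP//B3LYP-D3(BJ)/def2-SVP in the gas phase. At B3LYP-D3(BJ)/def2-SVP in the gas phase, electronic energy with zero-point energy in place of electronic energy lowers the barrier, counted from the reactant at its lowest located minimum, by 2.3 kcal/mol.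

What does enthalpy make of the saddle point? Its value is a 32.3 kcal/mol barrier in enthalpy above the reactant at its lowest located minimum at ωB97M-V/def2-TZVP//B3LYP-D3(BJ)/def2-SVP in the gas phase. At B3LYP-D3(BJ)/def2-SVP in the gas phase, enthalpy in place of electronic energy lowers the barrier, counted from the reactant at its lowest located minimum, by 2.1 kcal/mol.

And free energy? Harmonic vibrations give a 32.1 kcal/mol barrier in free energy (harmonic, 1 atm) above the reactant at its lowest located minimum at ωB97M-V/def2-TZVP//B3LYP-D3(BJ)/def2-SVP in the gas phase. Does the treatment of low modes matter? That treatment brings a 31.9 kcal/mol barrier in free energy (low modes after Grimme, 1 atm) above the reactant at its lowest located minimum at ωB97M-V/def2-TZVP//B3LYP-D3(BJ)/def2-SVP in the gas phase. At B3LYP-D3(BJ)/def2-SVP in the gas phase, free energy (low modes after Grimme, 1 atm) in place of electronic energy lowers the barrier, counted from the reactant at its lowest located minimum, by 2.5 kcal/mol.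

Does the standard state matter? Moving to the other one gives a 32.1 kcal/mol barrier in free energy (harmonic, 1 M) above the reactant at its lowest located minimum at ωB97M-V/def2-TZVP//B3LYP-D3(BJ)/def2-SVP in the gas phase. With low modes after Grimme, the same move gives a 31.9 kcal/mol barrier in free energy (low modes after Grimme, 1 M) above the reactant at its lowest located minimum at ωB97M-V/def2-TZVP//B3LYP-D3(BJ)/def2-SVP in the gas phase.

So far only the kind of energy has changed. Now hold the geometries and change the level: what does each give? The barrier in electronic energy above the reactant at its lowest located minimum in the gas phase, always with the saddle point and the minima on both sides as optimised at B3LYP-D3(BJ)/def2-SVP, comes to 34.4 kcal/mol at B3LYP-D3(BJ)/def2-SVP, 37.1 kcal/mol at ωB97X-D/6-311+G(d,p), 40.8 kcal/mol at ωB97X-D/def2-SVP, 36.1 kcal/mol at ωB97X-D/def2-TZVP and 34.4 kcal/mol at ωB97M-V/def2-TZVP. Set against the geometry's own level, going from B3LYP-D3(BJ)/def2-SVP to ωB97X-D/6-311+G(d,p)//B3LYP-D3(BJ)/def2-SVP, in electronic energy in the gas phase, raises the barrier, counted from the reactant at its lowest located minimum, by 2.7 kcal/mol. Likewise, going from B3LYP-D3(BJ)/def2-SVP to ωB97X-D/def2-SVP//B3LYP-D3(BJ)/def2-SVP, in electronic energy in the gas phase, raises the barrier, counted from the reactant at its lowest located minimum, by 6.4 kcal/mol. Also, going from B3LYP-D3(BJ)/def2-SVP to ωB97X-D/def2-TZVP//B3LYP-D3(BJ)/def2-SVP, in electronic energy in the gas phase, raises the barrier, counted from the reactant at its lowest located minimum, by 1.7 kcal/mol.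

Where does the step lead? The step shows a reaction energy of 9.2 kcal/mol in electronic energy between the minima at the two ends of the path at B3LYP-D3(BJ)/def2-SVP in the gas phase. It also shows a reaction energy of 3.9 kcal/mol in electronic energy between the minima at the two ends of the path at ωB97M-V/def2-TZVP//B3LYP-D3(BJ)/def2-SVP in the gas phase.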